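Start with what you can see on the page. Here is the vinyl member as drawn: `C=C[N:4]([CH3:3])[CH3:7].[O:6]=[CH2:8]>>C=C[N:4]=[CH2:7].[CH3:8][O:6][CH3:3]`. Here is the dimethylamino member: `CN(C)[N:4]([CH3:3])[CH3:7].[O:6]=[CH2:8]>>CN(C)[N:4]=[CH2:7].[CH3:8][O:6][CH3:3]`. What sits on the reacting atoms? N4 bears the two methyl carbons C3 and C7 and one further group. That group is the one change between the two reactions: a vinyl group in one, a dimethylamino group in the other. It stands directly on a reacting atom, N4. The partner in both is `C=O`.

What has to happen? Two bonds form, C8-H7 and C3-O6. Two bonds break, H7-C7 and C3-N4. C7-N4 rises to a double bond, and C8-O6 drops to a single bond. The reacting atoms form a ring of six atoms.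

The forecaster reasoned that N4 would carry a growing positive character as H7 and C3 depart. It reasoned that a group on N4 able to feed in electron density should lower the barrier. The forecaster reasoned that the second lone pair of the dimethylamino group would repel the N4 lone pair in the reactant and would donate into N4 at the transition state. The forecaster thought the vinyl group would tie up the N4 lone pair in the reactant and would give weaker help at the transition state. The forecaster concluded that the dimethylamino member would have the lower barrier and also guessed the size of the gap.

Now for the energies. Energies are given in electronic energy at ωB97M-V/def2-TZVP//B3LYP-D3(BJ)/def2-SVP in the gas phase, unless something else is named, and a barrier is counted from the complex of the two partners. The blind forecast that the dimethylamino member would have the lower barrier holds: the barrier in electronic energy above the complex of the two partners at ωB97M-V/def2-TZVP//B3LYP-D3(BJ)/def2-SVP in the gas phase for the dimethylamino member, 84.1 kcal/mol, is lower than that for the vinyl member, 97.6 kcal/mol. And the size of the gap? The blind forecast of 4.0 kcal/mol for the gap by which the dimethylamino member would lie below the other, both barriers taken in electronic energy above the complex of the two partners at ωB97M-V/def2-TZVP//B3LYP-D3(BJ)/def2-SVP in the gas phase, came out 9.5 kcal/mol too small. Read from one member to the other, the barrier in electronic energy above the complex of the two partners at ωB97M-V/def2-TZVP//B3LYP-D3(BJ)/def2-SVP in the gas phase of the dimethylamino member lies 13.5 kcal/mol below that of the vinyl member.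

Now you look at the two transition states, beginning around N4, where the group stands. Take H7-C7, whose carbon C7 is joined to N4. H7-C7 at the transition state of the dimethylamino member, 2.43 Å, is longer than that bond at the transition state of the vinyl member, 2.24 Å. Then C3-O6, the new bond at C3, the atom that leaves N4. C3-O6 at the transition state of the vinyl member, 2.03 Å, is shorter than that bond at the transition state of the dimethylamino member, 2.10 Å.

What of the remaining distances, and how far has each bond come? The bond orders are of Wiberg's kind, in the IAO basis, at B3LYP-D3(BJ)/def2-SVP. The two members are about the same in the C8-H7 distance, the C3-N4 distance, the share of its change in bond order that C8-H7 has made, the share of its change in bond order that C3-O6 has made, the share of its change in bond order that H7-C7 has made and the share of its change in bond order that C3-N4 has made, all at the transition state. Inside each member you can rank the bonds. At the transition state of the vinyl member, H7-C7 and C8-H7 are about equally far along, and C8-H7 is further along than C3-O6 at the transition state of the vinyl member. H7-C7 and C8-H7 are about equally far along at the transition state of the dimethylamino member, and at the transition state of the dimethylamino member, C8-H7 is further along than C3-O6. On C3-N4, at the transition state of the vinyl member, C3-N4 is less advanced than C8-H7, and C8-H7 is further along than C3-N4 at the transition state of the dimethylamino member.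

Where on the path do these saddle points stand? The transition state is late in both members. And where does the step end? The reaction energy in electronic energy between the minima at the two ends of the path at ωB97M-V/def2-TZVP//B3LYP-D3(BJ)/def2-SVP in the gas phase for the vinyl member, 12.9 kcal/mol, is higher than that for the dimethylamino member, -3.3 kcal/mol.

Does the C3-O6 distance at the transition state go along with the barrier?

In this pair the lower barrier in electronic energy above the complex of the two partners at ωB97M-V/def2-TZVP//B3LYP-D3(BJ)/def2-SVP in the gas phase goes with the longer C3-O6 distance at the transition state.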